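`CC(C)O[C:9](=[O:2])[CH2:1][SiH:7](C)C>>CC(C)O[C:9]([O:2][SiH:7](C)C)=[CH2:1]`

`C[SiH:7](C)[CH2:1][C:9](c1cc(F)cc(F)c1)=[O:2]>>C[SiH:7](C)[O:2][C:9](c1cc(F)cc(F)c1)=[CH2:1]`

Each of the two reactions drawn here, read from left to right, is a 1,3-shift of a silyl group from carbon to oxygen.

The single change between the two structures is the group on C9: an isopropoxy group, bound through its oxygen, in the isopropoxy member, and a 3,5-difluorophenyl ring, bound through a ring carbon, in the 3,5-difluorophenyl member. The rest of the two reactants is identical. A dimethylsilyl group, whose silicon Si7 bears two methyl groups and one hydrogen, is bonded to the methylene carbon C1; C1 is bonded to C9, and C9 is double-bonded to O2. The reactant of the isopropoxy member is an ester of a silyl-substituted acetic acid, and that of the 3,5-difluorophenyl member is an aryl ketone. In both reactions the Si7-O2 bond forms and the Si7-C1 bond breaks. As drawn, C1-C9 rises to a double bond and C9-O2 drops to a single bond. The varied group stands on C9, an atom in neither the bond that forms nor the bond that breaks, and C9 is next to both C1 and O2, the atoms that do take part in them. The product of the isopropoxy member is a silyl ketene acetal, in which C9 bears the isopropoxy group, O2 and the terminal methylene C1; the product of the 3,5-difluorophenyl member is a silyl enol ether, in which C9 bears the ring, O2 and C1.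

The level B3LYP-D3(BJ)/def2-SVP and the gas phase apply to every barrier here; a gap is called only where it is larger than 1.0 kcal/mol; one set of geometries, from B3LYP-D3(BJ)/def2-SVP, serves both kinds of energy, and the harmonic frequencies come from there too; either member's barrier starts from the reactant at its lowest located minimum; for the free energies every molecule counts as an ideal gas at 1 atm and 298.15 K.

In electronic energy the barrier is 37.8 kcal/mol for the isopropoxy member and 33.1 kcal/mol for the 3,5-difluorophenyl member: the 3,5-difluorophenyl member has the lower barrier, by 4.7 kcal/mol.

In free energy the calculation gives 37.7 kcal/mol for the isopropoxy member and 33.4 kcal/mol for the 3,5-difluorophenyl member: the 3,5-difluorophenyl member has the lower barrier, by 4.3 kcal/mol.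

The change from electronic energy to free energy moves the isopropoxy member's barrier by -0.1 kcal/mol and the 3,5-difluorophenyl member's by +0.3 kcal/mol; the gap between the two, counted as the 3,5-difluorophenyl member's barrier less the isopropoxy member's, changes from -4.7 kcal/mol to -4.3 kcal/mol, by 0.4 kcal/mol.

Across 196 counted pairs of 185 reactions in this class, by size, the median move is 0.4 kcal/mol for a barrier and 0.5 kcal/mol for a gap, and eight gaps of ten move by 0.9 kcal/mol or less; of the 127 pairs whose gap is called in electronic energy, the order in free energy is the same in 105, the reverse in none and too close to call in 22; the count takes in this pair too.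

Turning to a further pair of the class, the gap in free energy is estimated as the gap in electronic energy, plus or minus 0.9 kcal/mol in eight cases of ten; the barriers themselves move no further in this class: 0.4 kcal/mol in the median against 0.5 kcal/mol; none of these numbers says how accurate the harmonic treatment is.

With 0.4 kcal/mol, the move of this pair's gap lies within the allowance of 0.9 kcal/mol; the pair's order holds: the 3,5-difluorophenyl member has the lower barrier in electronic energy and in free energy.

How often such an estimate holds was counted on some computed cases of the class; for further cases it may hold less often.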